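`CC(=O)N(C)[C:1]1=[C:4](C(F)(F)F)[N:8](C)[C:6](=[O:2])[C:3]1=O`

The question is what exchanging the group on C1 does to the barrier for losing carbon monoxide from this ring. Both reactants carry a methyl group on N8, a trifluoromethyl group on C4 and carbonyl groups at C6 and C3, and they differ only in the group on C1. For the acetyl(methyl)amino member the step is drawn as `CC(=O)N(C)[C:1]1=[C:4](C(F)(F)F)[N:8](C)[C:6](=[O:2])[C:3]1=O>>CC(=O)N(C)[C:1](/[C:4](C(F)(F)F)=[N:8]/C)=[C:3]=O.[C-:6]#[O+:2]`, and the (methoxycarbonyl)methyl member starts from `COC(=O)C[C:1]1=[C:4](C(F)(F)F)[N:8](C)[C:6](=[O:2])[C:3]1=O`. N8-C6 and C6-C3 break, C6 leaves with O2 as carbon monoxide, C6-O2 rises to a triple bond, N8-C4 and C3-C1 rise to double bonds, and C1-C4 drops to a single bond. The varied group therefore sits on an atom that loses no neighbour as drawn, next to C3, which loses C6.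

The forecaster reasoned that the methylene would insulate the ester from the ring and leave an alkyl-like group on C1. It expected the nitrogen of the acetyl(methyl)amino group to donate its lone pair into the double bond between C1 and C4 and on toward the C3 carbonyl, and to stabilise that reactant, but this premise is partly mistaken: the lone pair of a donor on C1 can reach C4 but not the C3 carbonyl. On that premise, the forecaster argued that ring opening would consume this double bond and lose that conjugation before the new cumulated system had developed. It concluded that the (methoxycarbonyl)methyl member should have the lower barrier. The forecaster also guessed a size for the gap between the two barriers.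

Unless something else is named, an energy here is an electronic energy at ωB97M-V/def2-TZVP on geometries from B3LYP-D3(BJ)/def2-SVP in the gas phase, and a barrier is counted from the reactant at its lowest located minimum. On the direction of the effect, the blind forecast that the (methoxycarbonyl)methyl member would have the lower barrier does not hold: the barrier in electronic energy above the reactant at its lowest located minimum at ωB97M-V/def2-TZVP//B3LYP-D3(BJ)/def2-SVP in the gas phase for the acetyl(methyl)amino member, 47.1 kcal/mol, is lower than that for the (methoxycarbonyl)methyl member, 48.7 kcal/mol. In the calculation, the barrier in electronic energy above the reactant at its lowest located minimum at ωB97M-V/def2-TZVP//B3LYP-D3(BJ)/def2-SVP in the gas phase of the (methoxycarbonyl)methyl member lies 1.6 kcal/mol above that of the acetyl(methyl)amino member. The blind forecast of 2.0 kcal/mol for the gap by which the (methoxycarbonyl)methyl member would lie below the other, both barriers taken in electronic energy above the reactant at its lowest located minimum at ωB97M-V/def2-TZVP//B3LYP-D3(BJ)/def2-SVP in the gas phase, came out 3.6 kcal/mol too large.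

Now the transition state of each member. The bond orders are of Wiberg's kind, in the IAO basis and the charges are IAO charges, at B3LYP-D3(BJ)/def2-SVP. On the two breaking bonds, N8-C6 and C6-C3, the two members are about the same in the mean share of their change in bond order that the two breaking bonds have made, the charge on N8 and the synchronicity, all at the transition state. The transition state is late in both members. On C3, the atom beside the varied group, the charge on C3 at the transition state of the (methoxycarbonyl)methyl member, 0.46 e, is more positive than that at the transition state of the acetyl(methyl)amino member, 0.43 e. C6, the departing carbon, carries 0.20 e on C6 at the transition state of the acetyl(methyl)amino member, against 0.18 e on C6 at the transition state of the (methoxycarbonyl)methyl member. For the end of the step, the reaction energy in electronic energy between the separate, relaxed molecules of the two sides at ωB97M-V/def2-TZVP//B3LYP-D3(BJ)/def2-SVP in the gas phase for the acetyl(methyl)amino member, 30.1 kcal/mol, and that for the (methoxycarbonyl)methyl member, 30.5 kcal/mol, are about the same. Finally, the barrier in electronic energy above the reactant at its lowest located minimum at B3LYP-D3(BJ)/def2-SVP in the gas phase for the (methoxycarbonyl)methyl member, 51.2 kcal/mol, is higher than that for the acetyl(methyl)amino member, 49.8 kcal/mol.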